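What did the forecaster have? It had no number of the calculation, neither an energy nor a length. It had the structures and the list of bonds that change. I start from the same place and read the drawing.

The step as drawn is `O=[C:3]1[C@H:5]2[CH:6]=[C:7](C(F)(F)F)[C@@H:4]([O:9]1)[C:1](c1ncco1)=[CH:8]2>>O=[C:3]=[O:9].FC(F)(F)[c:7]1[cH:6][cH:5][cH:8][c:1](-c2ncco2)[cH:4]1`.

As drawn, from left to right, this step is a retro-Diels-Alder loss of carbon dioxide from the bicyclic adduct of a 2-pyrone and an alkyne.

The reactant is bicyclic. C5 and C4 are the bridgeheads. C3 carries the carbonyl oxygen and sits on C5. O9 joins C3 to C4. A six-membered carbocycle runs through C5, C6, C7, C4, C1 and C8. C6-C7 and C8-C1 are drawn double. The trifluoromethyl group stands on C7 and the oxazolyl group on C1. Two bonds break, C5-C3 and C4-O9. C3 and O9 leave with the carbonyl oxygen as carbon dioxide. The carbocycle ends as a benzene ring.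

The forecaster reasoned that the benzene ring and the linear carbon dioxide would give a large driving force. It concluded that the transition state should be early. It expected both breaking bonds to stretch moderately beyond their resting lengths. The forecaster thought that C5-C3 would be the softer bond and that it would stretch further than C4-O9. The forecaster judged that the two substituents would shift the barrier only mildly. It guessed a value for the barrier, and it guessed a length for each breaking bond.

Now the calculation, one question at a time. I begin with geometry. Take C5-C3. The path starts from a C5-C3 distance of 1.56 Å at the reactant end of the path. Along the path I arrive at a C5-C3 distance of 1.80 Å at the transition state. The forecast of 2.25 Å for C5-C3 was 0.45 Å too long.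

Now C4-O9, at the other bridgehead. I take the same two readings. The calculation has a C4-O9 distance of 1.46 Å at the reactant end of the path, and then a C4-O9 distance of 1.89 Å at the transition state. The forecast of 2.05 Å for C4-O9 was 0.16 Å too long. The guess that C5-C3 would stretch further than C4-O9 does not hold: C4-O9 stretches further.

Next question: how far have the bonds come? The bond orders are of Wiberg's kind, in the IAO basis and the charges are IAO charges, at B3LYP-D3(BJ)/def2-SVP. I write down a C5-C3 bond order of 0.60 at the transition state and a C4-O9 bond order of 0.47. I put the two on one scale. C5-C3 has covered 33% of the way to its product bond order, and C4-O9 has covered 48% of the way to its product bond order. I want a single figure for the pair. On average the two breaking bonds stand at 40% of their change in bond order. The blind forecast that the transition state would be early does not hold: the transition state is central.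

How does the path run? Along the path the bonds change in one stage.

I look at the ring next. C6-C7 and C8-C1 are drawn double in the reactant. The saddle point carries a C6-C7 bond order of 1.65 at the transition state and a C8-C1 bond order of 1.59. Their neighbours in the ring come with a C5-C6 bond order of 1.12 and a C7-C4 bond order of 1.14. On the leaving fragment I note an O9-C3 bond order of 1.41.

O9 is the atom I check. The calculation has O9 with a charge of -0.33 e at the reactant end of the path, and then O9 with a charge of -0.38 e at the transition state.

The energies come now. Energies are given in enthalpy at ωB97M-V/def2-TZVP//B3LYP-D3(BJ)/def2-SVP in the gas phase, unless something else is named, and a barrier is counted from the reactant at its lowest located minimum. Across the whole step I have a reaction energy in enthalpy between the separate, relaxed molecules of the two sides at ωB97M-V/def2-TZVP//B3LYP-D3(BJ)/def2-SVP in the gas phase that comes to -45.1 kcal/mol.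

Surroundings next, one solvent at a time. Going from the gas phase to the SMD (solvation model based on density) continuum model of acetonitrile at B3LYP-D3(BJ)/def2-SVP, in electronic energy, moves the barrier, counted from the reactant at its lowest located minimum, by 0.0 kcal/mol, which counts as about the same. The second solvent gets the same test: going from the gas phase to the SMD (solvation model based on density) continuum model of toluene at B3LYP-D3(BJ)/def2-SVP, in electronic energy, moves the barrier, counted from the reactant at its lowest located minimum, by 0.0 kcal/mol, which counts as about the same.

Now the height of the climb itself, across the functionals. Keeping the structures of the saddle point and of the minima on both sides as B3LYP-D3(BJ)/def2-SVP gave them, the barrier in enthalpy above the reactant at its lowest located minimum in the gas phase is 15.2 kcal/mol at B3LYP-D3(BJ)/def2-SVP, 14.5 kcal/mol at B3LYP-D3(BJ)/6-31G(d), 20.6 kcal/mol at M06-2X/6-31G(d), 18.8 kcal/mol at ωB97X-D/def2-TZVP and 19.6 kcal/mol at ωB97M-V/def2-TZVP. The blind forecast of 27.0 kcal/mol for the barrier in enthalpy above the reactant at its lowest located minimum at ωB97M-V/def2-TZVP//B3LYP-D3(BJ)/def2-SVP in the gas phase was 7.4 kcal/mol too high.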